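Where does the ring carbon stand at the top of this step, and how high is that top? I write the step out: `C[C:9](=[S:1])[O:2][c:3]1ccccc1C#N>>C[C:9]([S:1][c:3]1ccccc1C#N)=[O:2]`.

The step drawn here, read from left to right, is a 1,3 shift of an aryl group from oxygen to sulfur in O-aryl thiono compounds.

I read the left side atom by atom. C9 carries a methyl group, a double bond to S1 and a single bond to O2. O2 holds the aromatic ring through C3. That ring has six carbons, and a cyano group sits on the carbon next to C3.

Now I read the right side. C3-S1 forms. C3-O2 breaks. O2-C9 rises to a double bond. C9-S1 drops to a single bond. The methyl group stays on C9, and the cyano group stays on its ring carbon. So the question is all about C3, caught between S1 and O2.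

How long are the two bonds at the saddle point? I start from C3-O2 measuring 1.38 Å at the reactant end of the path. The optimised structure at the top has lengths of 2.23 Å for C3-S1 and 1.82 Å for C3-O2 at the transition state. The saddle point is central. The path has a single stage.

Next I want bond orders. By bond order is meant the Wiberg bond order in the IAO basis, by charge the IAO charge, at B3LYP-D3(BJ)/def2-SVP. How far has each bond come? I find a bond order of 0.58 for C3-S1 at the transition state and a bond order of 0.48 for C3-O2. C3-S1 has covered 56% of the way to its product bond order. C3-O2 has covered 51% of the way to its product bond order. I also note a synchronicity of 0.95 at the transition state.

What about the two bonds around C9? There I read a bond order of 1.47 for O2-C9 at the transition state and a bond order of 1.38 for C9-S1.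

Which atom gives electrons as C3 changes partners? I set S1 with a charge of -0.12 e at the reactant end of the path beside S1 with a charge of 0.02 e at the transition state. Then I do the same for the ring carbon, with C3 with a charge of 0.22 e at the reactant end of the path beside C3 with a charge of 0.16 e at the transition state.

Which bond carries the motion across the top? The calculation finds a single imaginary frequency of 585i cm-1. Of the stretching of the two forming and breaking bonds in the imaginary mode, C3-O2 makes up 77%.

Now I turn to the height. What follows is free energy (low modes after Grimme, 1 M) at ωB97M-V/def2-TZVP on geometries from B3LYP-D3(BJ)/def2-SVP in the gas phase, with each barrier counted from the reactant at its lowest located minimum, wherever nothing else is named. The step has to pay a 39.4 kcal/mol barrier at ωB97M-V/def2-TZVP//B3LYP-D3(BJ)/def2-SVP in the gas phase, in free energy (low modes after Grimme, 1 M), above the reactant at its lowest located minimum.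

Does a polar continuum change that picture? The barrier, counted from the reactant at its lowest located minimum, moves by 0.3 kcal/mol on the way from the gas phase into the SMD (solvation model based on density) continuum model of acetonitrile, at B3LYP-D3(BJ)/def2-SVP, in electronic energy: the two values count as about the same.

Where does the step end? I finish on a -12.9 kcal/mol reaction energy at ωB97M-V/def2-TZVP//B3LYP-D3(BJ)/def2-SVP in the gas phase, in free energy (low modes after Grimme, 1 M), between the reactant and the product, each at its lowest located minimum.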